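`COC(=O)C[N+:4](=[CH2:7])[O-:2].FC(F)(F)[CH:1]=[CH2:3]>>COC(=O)C[N:4]1[CH2:7][CH2:3][C@H:1](C(F)(F)F)[O:2]1`

`COC(=O)C[N+:4](=[CH2:7])[O-:2].CO[CH:1]=[CH2:3]>>COC(=O)C[N:4]1[CH2:7][CH2:3][C@@H:1](OC)[O:2]1`

One class holds both reactions shown: taken from left to right as drawn, either one is a 1,3-dipolar cycloaddition of a nitrone to an alkene.

Both members have the same nitrone on the left-hand side: N4 is joined to O2 and, through a double bond, to the methylene end C7, and its third substituent is a methylene carrying the methyl ester group. N4 bears a positive formal charge and O2 a negative one. The other molecule on the left-hand side is in each case an alkene, with C1 doubly bonded to the terminal methylene C3. The right-hand side of each reaction is a single molecule with a ring of five atoms: N4, C7, C3, C1 and O2. Two bonds form, C7-C3 and O2-C1, and neither exists on the left-hand side. C7-N4 drops to a single bond, C3-C1 drops to a single bond, and the formal charges on N4 and O2 are gone. The one group that is changed is the substituent on C1: the trifluoromethyl member has a trifluoromethyl group there, attached through its carbon, and the methoxy member has a methoxy group, attached through its oxygen. On both sides this group stands directly on C1, an atom whose bonds change; on the right-hand side C1 is the ring carbon between O2 and C3.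

At neither level is a structure relaxed again: reactants and products stand as optimised at B3LYP-D3(BJ)/def2-SVP; two reaction energies within 1.0 kcal/mol of each other are too close to call; otherwise the more negative one is named as the lower; neither the kind of energy nor the medium changes: each number is an electronic reaction energy in the gas phase; right-hand side less left-hand side, taken between the separate, relaxed molecules of the two sides: that is either member's reaction energy.

At M06-2X/def2-TZVP the reaction energy of the trifluoromethyl member is -38.9 kcal/mol and that of the methoxy member -40.5 kcal/mol: a difference of 1.6 kcal/mol, and the methoxy member lies lower.

The reaction energies at ωB97M-V/def2-TZVP are -39.4 kcal/mol (the trifluoromethyl member) and -41.6 kcal/mol (the methoxy member); the two differ by 2.2 kcal/mol, with the methoxy member the lower.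

The difference, the methoxy member's reaction energy less the trifluoromethyl member's, is what a formal exchange would cost or give: the methoxy member's reaction forwards together with the trifluoromethyl member's backwards.

Putting ωB97M-V/def2-TZVP in place of M06-2X/def2-TZVP shifts the trifluoromethyl member's reaction energy by -0.5 kcal/mol and the methoxy member's by -1.1 kcal/mol; the difference was -1.6 kcal/mol and becomes -2.2 kcal/mol: a change of 0.6 kcal/mol.

For this class the count runs over 534 pairs, which draw on 643 reactions: by size, reaction energies shift by 1.7 kcal/mol in the median and differences change by 0.3 kcal/mol; eight in ten differences change by no more than 0.6 kcal/mol; a lower member is named at M06-2X/def2-TZVP in 381 pairs; at ωB97M-V/def2-TZVP that member stays lower in 357, gives way in none, and the call is too close in 24; this pair is one of the pairs counted for the class.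

On a further pair from this class, take the difference as it stands at M06-2X/def2-TZVP and use that value at ωB97M-V/def2-TZVP: eight pairs out of ten stay within 0.6 kcal/mol; in 357 of the 381 ranked pairs the lower member stays the same; one reaction energy alone shifts by 1.7 kcal/mol in the median, at least double the 0.3 kcal/mol of a difference; agreement between the two settings is counted; the accuracy of either level is a separate matter.

Carried over unchanged, this pair's difference would be off by 0.6 kcal/mol, within the 0.6 kcal/mol allowed; at M06-2X/def2-TZVP as at ωB97M-V/def2-TZVP, the lower reaction energy belongs to the methoxy member.

How often such an estimate holds was counted on some computed cases of the class; for further cases it may hold less often.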